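`CCOC(=O)[C:9]1=[C:6](F)[C:2](=[O:1])[C:7](=[O:5])[O:8]1`

The bonds that have to break are O8-C7 and C7-C2, in `CCOC(=O)[C:9]1=[C:6](F)[C:2](=[O:1])[C:7](=[O:5])[O:8]1>>CCOC(=O)[C:9]([C:6](F)=[C:2]=[O:1])=[O:8].[C-:7]#[O+:5]`. As drawn, no two atoms that start apart end up bonded.

As drawn, from left to right, this step is a loss of carbon monoxide from a furan-2,3-dione to an alpha-oxoketene.

What do the drawn structures demand of the atoms? The ring of the reactant has five atoms: O8, C9, C6, C2 and C7. Once both bonds are broken, C7 departs with O5 as carbon monoxide, and the ring is open. In the open chain, O8-C9 rises to a double bond, C6-C9 drops to a single bond and C2-C6 rises to a double bond, while in the carbon monoxide C7-O5 rises to a triple bond. The fluorine stays on C6, the ester group stays on C9, and C2 keeps O1.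

How high is the saddle point between these two sides, and how far does that number differ from level to level? The saddle point and the minima on both sides were optimised at B3LYP-D3(BJ)/def2-SVP. Every other level in this account is a single point on those geometries. For the energies, the level is B3LYP-D3(BJ)/def2-SVP in the gas phase, the energies are given in electronic energy and a barrier is counted from the reactant at its lowest located minimum, unless something else is named.

What does each single point do to the barrier of the geometry's own level? To begin with, going from B3LYP-D3(BJ)/def2-SVP to M06-2X/6-31G(d)//B3LYP-D3(BJ)/def2-SVP, in electronic energy in the gas phase, raises the barrier, counted from the reactant at its lowest located minimum, by 2.9 kcal/mol. Next, going from B3LYP-D3(BJ)/def2-SVP to PBE0-D3(BJ)/def2-TZVP//B3LYP-D3(BJ)/def2-SVP, in electronic energy in the gas phase, raises the barrier, counted from the reactant at its lowest located minimum, by 3.8 kcal/mol. Then, going from B3LYP-D3(BJ)/def2-SVP to ωB97X-D/6-311+G(d,p)//B3LYP-D3(BJ)/def2-SVP, in electronic energy in the gas phase, moves the barrier, counted from the reactant at its lowest located minimum, by 0.3 kcal/mol: the two values count as about the same. Finally, going from B3LYP-D3(BJ)/def2-SVP to ωB97X-D/def2-SVP//B3LYP-D3(BJ)/def2-SVP, in electronic energy in the gas phase, raises the barrier, counted from the reactant at its lowest located minimum, by 5.4 kcal/mol.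

With the shifts settled, what are the barriers themselves? The barrier in electronic energy above the reactant at its lowest located minimum in the gas phase, always with the saddle point and the minima on both sides as optimised at B3LYP-D3(BJ)/def2-SVP, comes to 32.2 kcal/mol at B3LYP-D3(BJ)/def2-SVP, 31.2 kcal/mol at M06-2X/6-311+G(d,p), 35.1 kcal/mol at M06-2X/6-31G(d), 36.0 kcal/mol at PBE0-D3(BJ)/def2-TZVP, 31.9 kcal/mol at ωB97X-D/6-311+G(d,p) and 37.6 kcal/mol at ωB97X-D/def2-SVP.

One question stays open: what does the step as a whole come to at each level? The calculation assigns it a 29.6 kcal/mol reaction energy at B3LYP-D3(BJ)/def2-SVP in the gas phase, in electronic energy, between the separate, relaxed molecules of the two sides. Next comes a 21.3 kcal/mol reaction energy at M06-2X/6-311+G(d,p)//B3LYP-D3(BJ)/def2-SVP in the gas phase, in electronic energy, between the separate, relaxed molecules of the two sides. Beside that stands a 27.8 kcal/mol reaction energy at M06-2X/6-31G(d)//B3LYP-D3(BJ)/def2-SVP in the gas phase, in electronic energy, between the separate, relaxed molecules of the two sides. The list continues with a 32.7 kcal/mol reaction energy at PBE0-D3(BJ)/def2-TZVP//B3LYP-D3(BJ)/def2-SVP in the gas phase, in electronic energy, between the separate, relaxed molecules of the two sides. After it comes a 22.9 kcal/mol reaction energy at ωB97X-D/6-311+G(d,p)//B3LYP-D3(BJ)/def2-SVP in the gas phase, in electronic energy, between the separate, relaxed molecules of the two sides. The last entry is a 30.5 kcal/mol reaction energy at ωB97X-D/def2-SVP//B3LYP-D3(BJ)/def2-SVP in the gas phase, in electronic energy, between the separate, relaxed molecules of the two sides.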